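Which groups sit on or next to the reacting atoms in `COC(=O)c1ccc(-c2cn[c:7]([N:6]=[N+:2]=[N-:9])[n:3]c2)cc1>>COC(=O)c1ccc(-c2cn[c:7]3[n:6][n:2][n:9][n:3]3c2)cc1`?

As drawn, from left to right, this step is an azide-tetrazole ring closure.

What is bonded to the reacting carbon? The reactant has a pyrimidine ring, and C7 is the ring carbon between its two ring nitrogens. One of those nitrogens is N3; the other carries no label. C7 also bears an azido group, joined through N6.

How is the azido group drawn? Its chain runs from N6 through N2 to the terminal N9. N6 and N2 are joined by a double bond, and so are N2 and N9. N2 carries a formal positive charge and N9 a formal negative charge.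

What stands further out? The ring carbon opposite C7 bears a benzene ring, and the para position of that benzene ring carries a methyl ester group. Neither group is bonded directly to a reacting atom.

Which bonds change? N3-N9 forms, joining the end of the azido chain to the ring nitrogen beside C7. As drawn, no bond breaks. C7-N6, a single bond in the reactant, gains double-bond character. N2-N9 is drawn as a double bond in the reactant and stands inside the new ring in the product.

What is new in the product? It has a five-membered ring of four nitrogens and one carbon, fused to the six-membered ring. N3 now bears N9 as a third neighbour, and C7 is a member of both rings. The formal charges of the azido group are gone.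

Electronic energies in the gas phase, barriers from the reactant at its lowest located minimum; both levels on geometries from B3LYP-D3(BJ)/def2-SVP.

-0.6 kcal/mol: by so much this step's barrier moves from B3LYP/def2-SVP, 25.6 kcal/mol, to B3LYP-D3(BJ)/def2-SVP, 25.0 kcal/mol.

Its class, 355 steps computed alike, has a median of -0.6 kcal/mol for that change, with eight of ten from -1.0 kcal/mol to -0.5 kcal/mol: this step lies inside that span.

Add the class's median to a barrier at B3LYP/def2-SVP: in eight of ten or more of these steps the sum lay within 0.4 kcal/mol of the barrier at B3LYP-D3(BJ)/def2-SVP; on a next step of the class allow for as much.

Tried on this step: 25.0 kcal/mol expected, 25.0 kcal/mol found at B3LYP-D3(BJ)/def2-SVP: off by 0.0 kcal/mol, inside the allowance.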